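The bonds at stake are those between the named atoms of `O=[CH:5]O.C=[C:9](C)[O:2]C>>C[OH:2].C=[C:9](C)[C:5](=O)O`: C9-C5 and O2-H5 form, C5-H5 and C9-O2 break. In this step, as in every member of its class, a carbon-carbon bond forms, a hydrogen-oxygen bond forms, a carbon-hydrogen bond breaks and a carbon-oxygen bond breaks; the members are steps that start from two molecules, all from a public data set and recomputed here. The class takes in which changing bonds share an atom and leaves out all else in a structure; in size the members go up to 10 non-hydrogen atoms. One molecule is formic acid, `O=[CH:5]O`. Its carbon C5 carries a doubly bonded oxygen, a hydroxyl group and the hydrogen H5. The other molecule is an enol ether, `C=[C:9](C)[O:2]C`. Its carbon C9 is doubly bonded to a methylene carbon and also carries a methyl group and the oxygen O2, and O2 carries a methyl group of its own. Neither molecule has a formal charge. Each partner holds one of the bonds to be broken: C5-H5 lies in formic acid and C9-O2 lies in the enol ether. Each new bond joins an atom of one partner to an atom of the other, with C9-C5 linking the two carbons and O2-H5 linking the ether oxygen to the hydrogen of the acid. At the saddle point the reacting atoms C5, H5, O2 and C9 form a ring of four atoms. The products are two molecules. O2 now bears the former H5 beside its methyl group, in methanol, `C[OH:2]`. C9 now bears C5 in place of O2, in methacrylic acid, `C=C(C)C(=O)O`. Electronic energies in the gas phase, barriers from the separated molecules; both levels on geometries from B3LYP-D3(BJ)/def2-SVP. Between B3LYP/def2-SVP and B3LYP-D3(BJ)/def2-SVP this step's barrier moves by -5.8 kcal/mol: from 91.8 kcal/mol to 86.0 kcal/mol. Among the 72 steps of its class computed alike the median move is -5.5 kcal/mol; between -7.0 kcal/mol and -4.1 kcal/mol lie eight of ten: this step lies inside that span. Take the barrier at B3LYP/def2-SVP of a next step computed alike and add the median of its class; the barrier at B3LYP-D3(BJ)/def2-SVP should lie within 1.5 kcal/mol of that: the sum lay that near in eight of ten or more of the steps counted. If nothing is added, this step's barrier at B3LYP/def2-SVP is 5.8 kcal/mol off the one at B3LYP-D3(BJ)/def2-SVP; the class's median added gives a sum of 86.3 kcal/mol, 0.3 kcal/mol away: within the allowance. This step is itself among the 72 steps counted.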